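Question: for the ring opening `C1O[CH2:3][CH2:1][CH2:9][CH:2]=[CH:7]1>>C(O[CH:3]=[CH2:1])[CH2:7][CH:2]=[CH2:9]`, follow the bond changes along the computed path and say where the transition state lies and how high the barrier is.

The reactant `[CH:2]1=[CH:7]CO[CH2:3][CH2:1][CH2:9]1` is a ring of seven atoms that holds one oxygen atom and one carbon-carbon double bond. C3 is a methylene carbon bonded directly to the ring oxygen, and it carries H3. Its other ring neighbour is the methylene carbon C1, which is joined to the methylene carbon C9. C9 is attached to the alkene carbon C2, and C2 is double-bonded to C7. C7 in turn carries the methylene group that leads back to the oxygen. The product `C=CCCOC=C` is an open chain with a vinyl ether end and a terminal alkene end.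

Comparing the two drawings gives the list of changes. C7-H3 forms. C3-H3 breaks. C1-C9 breaks, and that opens the ring. C1-C3 rises to a double bond next to the oxygen, C2-C9 rises to a double bond at the chain end, and C7-C2 drops to a single bond. The six reacting atoms H3, C3, C1, C9, C2 and C7 close a ring of six atoms at the transition state.

Three questions are open. Does the path run through an intermediate? Where on the path does the transition state lie? How do the hydrogen shift and the carbon-carbon cleavage stand relative to one another there?

Two conventions come in here: bond orders are Wiberg bond orders in the IAO basis, and energies are given in electronic energy at B3LYP-D3(BJ)/def2-SVP in the gas phase, unless something else is named, and a barrier is counted from the minimum at the reactant end of the path.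

On the shape of the path, the path runs in one stage. The things to look at on the reactant side are the distance from H3 to C7 and the length of the ring bond C1-C9. 23% into the stretch of the path in which the bonds change, the electronic energy at B3LYP-D3(BJ)/def2-SVP in the gas phase stands at 41.4 kcal/mol above the minimum at the reactant end of the path; C7-H3 is 1.85 Å long (bond order 0.06), C3-H3 is 1.11 Å long (0.86), C1-C9 is 2.02 Å long (0.82).

Next comes the location of the saddle point: the transition state lies at 56% of the stretch of the path in which the bonds change, and judged by how far the bond changes have come, the transition state is central. For the two breaking bonds, at the transition state, C3-H3 and C1-C9 are about equally far along. For the ring bond and the new bond to hydrogen, C1-C9 and C7-H3 are about equally far along at the transition state. The midpoints of the three changes are located as follows: C1-C9 reaches half of its change at 52% of the stretch of the path in which the bonds change, C3-H3 reaches half of its change at 54% of that stretch, and C7-H3 reaches half of its change at 55% of that stretch.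

Beyond the saddle point the thing to look at is where H3 now sits between C3 and C7, and how wide the gap between C1 and C9 has become. 77% into the stretch of the path in which the bonds change, the electronic energy at B3LYP-D3(BJ)/def2-SVP in the gas phase stands at 54.6 kcal/mol above the minimum at the reactant end of the path; C7-H3 is 1.14 Å long (bond order 0.80), C3-H3 is 1.79 Å long (0.10), C1-C9 is 2.31 Å long (0.17).

That leaves the height of the climb. The path's own top corresponds to a barrier of 64.4 kcal/mol in electronic energy above the minimum at the reactant end of the path at B3LYP-D3(BJ)/def2-SVP in the gas phase. The single-point energy on the same geometries yields a barrier of 68.2 kcal/mol in electronic energy above the minimum at the reactant end of the path at ωB97M-V/def2-TZVP//B3LYP-D3(BJ)/def2-SVP in the gas phase.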